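A: The forecaster saw the drawn structures, the bonds that change, the level and the medium, and it saw no number from the calculation. The step as drawn runs `Fc1ccccc1[C:10]1=[CH:1][C@@H:8]2[CH:4]=[CH:7][C@H:3]1[CH2:9][CH2:2]2>>Fc1ccccc1-[c:10]1[cH:1][cH:8][cH:4][cH:7][cH:3]1.[CH2:9]=[CH2:2]`.

B: Read the drawing for me. What sits where in the reactant?

A: C3 and C8 are the two bridgeheads, and three bridges join them. One bridge is C10 and C1, linked by a double bond, and C10 carries the fluorophenyl group. The second is C7 and C4, also linked by a double bond. The third is the saturated pair C9 and C2.

B: And what has to change?

A: C8-C2 and C3-C9 break, and C9-C2 rises to a double bond. The ring carbons end up in the arene `Fc1ccccc1-c1ccccc1`, and the saturated bridge leaves as `C=C`.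

B: What class of step is that?

A: As drawn, from left to right, this step is a retro-Diels-Alder loss of an alkene from a bicyclooctadiene to an arene.

B: Which of the two breaking bonds would stretch more?

A: The forecaster reasoned that a stretching C3-C9 would leave developing character at C3. It held that the C1-C10 double bond and the fluorophenyl ring could then spread that character, but it was mistaken about the ring, which sits on C10, the middle carbon of that allyl unit, and so cannot share it. It also wrongly held that stretching C8-C2 would put that character at C8 with only the C4-C7 double bond to share it, when in fact the C1-C10 double bond and, through that bond, the fluorophenyl ring can share it too. On those premises, C3-C9 should be somewhat the longer of the two at the transition state.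

B: And the position of the transition state on the path?

A: The forecaster judged that both bonds would be well on the way to cleavage, while the new ring and the ethylene would still be unfinished. That should put the transition state centrally between reactant and products.

B: What about the height?

A: The forecaster reasoned that forming the new arene ring would be the payoff of the step. It expected the cost to stay beneath that of a simple bond homolysis.

B: Then over to the calculation. How do the two breaking bonds begin?

A: The computed path opens with a C8-C2 distance of 1.57 Å at the reactant end of the path and a C3-C9 distance of 1.57 Å.

B: What does the saddle point look like?

A: The optimised structure carries a single imaginary frequency of 555i cm-1. It has a C8-C2 distance of 2.11 Å at the transition state. The forecast of 2.22 Å for C8-C2 came out 0.11 Å too long, which counts as a hit. The other bond comes in with a C3-C9 distance of 2.08 Å. The forecast of 2.30 Å for C3-C9 came out 0.22 Å too long.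

B: Lengths are one measure. How do the bonds look by order?

A: The charges are IAO charges and the bond orders are of Wiberg's kind, in the IAO basis. The two breaking bonds stand at C8-C2 with a bond order of 0.47 at the transition state and C3-C9 with a bond order of 0.49. In the departing pair the calculation has C9-C2 with a bond order of 1.42.

B: And around the ring?

A: One set of ring bonds shows C8-C1 with a bond order of 1.21, C8-C4 with a bond order of 1.21 and C10-C3 with a bond order of 1.17. Beside them stand C3-C7 with a bond order of 1.21, C1-C10 with a bond order of 1.60 and C7-C4 with a bond order of 1.67.

B: Where does that put the transition state on the way from reactant to products?

A: C8-C2 has covered 51% of the way to its product bond order, and C3-C9 has covered 49% of the way to its product bond order. On average the two breaking bonds stand at 50% of their change in bond order. The blind forecast that the transition state would be central holds: the transition state is central.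

B: How does the motion at the saddle point divide between the two bonds?

A: Of the stretching of the two breaking bonds in the imaginary mode, C8-C2 makes up 48%. Along the path C8-C2 and C3-C9 change together, and the path has a single stage.

B: Now the energy. What does the step cost, and what does it return?

A: Barriers are counted from the minimum at the reactant end of the path; unless something else is named they are given in electronic energy, in the gas phase, at B3LYP-D3(BJ)/def2-SVP. The step as a whole has a reaction energy of -5.8 kcal/mol in electronic energy between the minima at the two ends of the path at B3LYP-D3(BJ)/def2-SVP in the gas phase. On the way to the products the molecule faces a barrier of 29.3 kcal/mol in electronic energy above the minimum at the reactant end of the path at B3LYP-D3(BJ)/def2-SVP in the gas phase. The blind forecast of 38.0 kcal/mol for the barrier in electronic energy above the minimum at the reactant end of the path at B3LYP-D3(BJ)/def2-SVP in the gas phase came out 8.7 kcal/mol too high.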